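Three groups sit on or next to the reacting atoms of `C/[N:1]=[C:8](C(F)(F)F)/[CH:2]=[CH:9]\[O:7][SiH:3](C)C>>C[N:1](/[C:8](C(F)(F)F)=[CH:2]\[CH:9]=[O:7])[SiH:3](C)C`: a methyl group on N1, a trifluoromethyl group on C8, and a dimethylsilyl group on O7, its silicon Si3 bearing one hydrogen and two methyl groups. As drawn, from left to right, this step is a 1,5-shift of a silyl group from oxygen to nitrogen.

The reactant `C/[N:1]=[C:8](C(F)(F)F)/[CH:2]=[CH:9]\[O:7][SiH:3](C)C` is an open chain in which five atoms carry the change, in the sequence O7, C9, C2, C8, N1, with Si3 attached at the oxygen end. N1 is an imine nitrogen, double-bonded to C8 and single-bonded to its methyl group. C8 is joined to N1, to C2 and to the trifluoromethyl carbon. C2 and C9 each carry one hydrogen and share a double bond, drawn with C8 and O7 cis across it. O7 is single-bonded to C9 and to Si3, which makes this end of the chain a silyl enol ether. Both structures are neutral, with no formal charge on any atom.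

One bond breaks and one forms: O7-Si3 breaks, and N1-Si3 forms. The four bonds of the chain between N1 and O7 change their order in alternation. N1-C8 drops to a single bond. C8-C2 rises to a double bond. C2-C9 drops to a single bond. C9-O7 rises to a double bond. The hydrogen and the two methyl groups on Si3 stay on silicon, and the methyl group on N1, the trifluoromethyl group on C8 and the hydrogens on C2 and C9 stay in place.

New in the product `C[N:1](/[C:8](C(F)(F)F)=[CH:2]\[CH:9]=[O:7])[SiH:3](C)C` are the N1-Si3 bond, which leaves N1 a neutral amine nitrogen bearing methyl, silyl and C8, the aldehyde carbonyl at C9, and the C8-C2 double bond, drawn with N1 and C9 cis across it.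

Counted from the reactant at its lowest located minimum; in this class one molecule passes through the saddle point; all at B3LYP-D3(BJ)/def2-SVP, geometries and harmonic frequencies too, as an ideal gas at 298.15 K and 1 atm. The Gibbs free energy of activation is the electronic barrier plus the changes in zero-point energy and thermal enthalpy, plus the entropy term, which is minus the temperature times the change in entropy. In electronic energy 4.9 kcal/mol, in free energy 8.5 kcal/mol: this reaction's correction comes to +3.6 kcal/mol. The entropy term alone comes to +4.0 kcal/mol: a single molecule keeps its translation and nearly all its rotation on the way to the saddle point. In the 46 reactions counted for this class the median correction is +2.3 kcal/mol, four in five from +1.7 kcal/mol to +3.6 kcal/mol; here it lies at the upper end of that range. Among these reactions a correction of +2.3 kcal/mol brought the electronic barrier to the one in free energy, within a margin of 1.3 kcal/mol, in at least four cases in five. This reaction's own sum, 7.2 kcal/mol, misses the computed 8.5 kcal/mol by 1.3 kcal/mol: inside the margin.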